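Every bond survives this step, and the drawing at the finish is the drawing at the outset: `Cc1cc(c(NC(CSc2[n:3]([c:5](-[c:6]3[c:4]([Cl:9])cc(c([cH:2]3)F)Cl)[n:1]n2)[NH2:7])=O)cc1)C`. Both geometries and energies were produced by OrbMol v2 (a neural network potential). Notes to self, starting with the plain reading. Two rings meet at the bond C6-C5: a five-membered ring holding three nitrogens, with C5 as its carbon on the axis, and a six-membered carbon ring, with C6 as its atom on the axis. No bond forms or breaks: this is a turn about the bond linking two aromatic rings, through the flat form. Next to the axis, N3 bears an amino group, N1 is bare, C4 bears a chlorine and C2 bears a hydrogen. Further round the six-membered ring sit a fluorine and a second chlorine, both well away from the axis. The rest of the molecule rides along: from the other carbon of the five-membered ring, a sulfur leads through a methylene to an amide, and the amide nitrogen carries a dimethylphenyl ring. None of that tail carries a label, and my attention stays on the two rings. Turning one ring about the axis sends its flanking atoms past the flanking atoms of the other ring.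

Here is what the drawing leaves open. Which way round do the rings pass, and which neighbours meet at the top? How twisted is the molecule at each end? How tight does the contact get on the chlorine side, and on the hydrogen side? Does the axis bond stretch, and does the angle at C6 splay? How tall is the barrier, and do the two ends differ in energy?

Now the shape, point by point. At the top C4 faces N1 and C2 faces N3. The torsion C4-C6-C5-N3 is -179° at the top. The twist of one ring against the other moves from about 55° through 1° at the top to about 40°. Where C4 passes N1, the nearest approach is Cl9···N1 at 2.89 Å. At the top, where C2 meets N3, H2···N7 is down to 2.15 Å. At the top C6-C5 measures 1.48 Å; it is 1.47 Å at the outset and 1.47 Å at the finish. The angle C2-C6-C5 is 119° at the outset, 120° at the top and 119° at the finish. The potential imitates ωB97M-V in def2-TZVPD. On to the energies, read along this same path. Values are gas-phase electronic energy, measured from the starting minimum. The turn crosses a saddle point 3.4 kcal/mol above the start. The path began from one starting conformer. The end minus the start is 0.6 kcal/mol, too little to call one the lower. The passage with C4 facing N3 was not computed.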